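`C[C@@:9]12CC[C@@H:7]([O:5]1)[CH2:8]2`

Bonds to sort out, by label: C9-C8, C7-O5, C8-C7 and C9-O5, in `C[C@@:9]12CC[C@@H:7]([O:5]1)[CH2:8]2>>C[C:9](CC[CH:7]=[CH2:8])=[O:5]`. The class of this step gathers steps that start from one molecule, drawn from two public data sets and recomputed at one level, in each of which, as here, a carbon-carbon bond breaks, a carbon-oxygen bond breaks, a carbon-carbon single bond becomes a double bond and a carbon-oxygen single bond becomes a double bond. The class takes in which changing bonds share an atom and leaves out all else in a structure; in size the members go up to 9 non-hydrogen atoms.

Reactant: a bicyclic ether built from six carbons and one oxygen, with C9 and C7 as its bridgeheads. Three bridges link those two atoms: O5 on its own, the methylene carbon C8 on its own, and an unlabelled chain of two methylene groups. As drawn, C9, O5, C7 and C8 make up a four-membered ring, and the chain closes one five-membered ring through O5 and another through C8. Beyond the ring bonds, C9 carries a methyl group, so it has no hydrogen, while C7 carries one hydrogen and C8 two. O5 is bonded to C9 and C7 alone. At the saddle point, C9, C8, C7 and O5 are the reacting atoms, and they form a ring of four atoms. C9-C8 breaks and C7-O5 breaks. C8-C7 rises to a double bond, giving a terminal alkene. C9-O5 rises to a double bond, giving a methyl ketone. The product is an open chain with no ring, and the two methylene groups link ketone carbon C9 to alkene carbon C7.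

B3LYP-D3(BJ)/def2-SVP, gas phase, for energies, geometries and harmonic frequencies alike; in this class one molecule passes through the saddle point, and both barriers count from the minimum at the reactant end of the path. At absolute zero the vibrations still hold energy, the zero-point energy; its change up to the saddle point corrects the electronic barrier. For this step the calculation gives 52.6 kcal/mol in electronic energy and 49.0 kcal/mol with zero-point energy: its correction is -3.6 kcal/mol. Counted over 90 of the class's steps, the correction has a median of -3.1 kcal/mol; the middle four fifths reach from -4.0 kcal/mol to -2.4 kcal/mol; the step told here lies inside that range. With only the electronic barrier of a further step in hand: take off 3.1 kcal/mol, keep 0.9 kcal/mol as margin; at least four of five counted steps lay inside. Here: 52.6 kcal/mol less 3.1 kcal/mol leaves 49.5 kcal/mol, against 49.0 kcal/mol computed: 0.5 kcal/mol apart, inside the margin.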